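`CC(=O)[CH:6]=[N+:4]=[N-:8].CN(C)[CH:3]=[CH2:9]`

Look at the bonds before anything else. C6-C9 forms and N8-C3 forms; those are the two new bonds of the step. You can read the rest off the drawing `CC(=O)[CH:6]=[N+:4]=[N-:8].CN(C)[CH:3]=[CH2:9]>>CC(=O)[C@@H:6]1[N:4]=[N:8][C@H:3](N(C)C)[CH2:9]1`. The diazo compound `CC(=O)[CH:6]=[N+:4]=[N-:8]` carries an acetyl group on C6, and C6, N4 and N8 stand in a row. The alkene `CN(C)[CH:3]=[CH2:9]` carries a dimethylamino group on C3, and C9 is its methylene end. C6-N4 drops to a single bond, and C9-C3 drops to a single bond. What comes out? The product `CC(=O)[C@@H:6]1[N:4]=[N:8][C@H:3](N(C)C)[CH2:9]1`, a ring of five atoms as drawn, with the acetyl group on C6 and the amino group on C3.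

What does the saddle point look like? There the reacting atoms form a ring of five atoms, with the acetyl carbonyl group s-cis to the reacting double bond beside it. Its geometry, and those of the minima on both sides, were optimised at B3LYP-D3(BJ)/def2-SVP in the gas phase. Every other level you will meet today is a single point on those geometries.

Now you need an energy, and with it a convention: unless something else is named, an energy here is an electronic energy at B3LYP-D3(BJ)/def2-SVP in the gas phase, and a barrier is counted from the separated molecules.

Here are the open questions. How high is the barrier at the geometry's own level? What does each of the other three levels do to that number, and by how much?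

Take the shifts one at a time, and begin by keeping the name of the functional and exchanging the basis set. What happens then? The answer of the calculation is that in electronic energy in the gas phase, the change from B3LYP-D3(BJ)/def2-SVP to B3LYP-D3(BJ)/6-31G(d)//B3LYP-D3(BJ)/def2-SVP lowers the barrier, counted from the separated molecules, by 2.5 kcal/mol.

Next you go to another functional and a triple-zeta basis set. For this saddle point, in electronic energy in the gas phase, the change from B3LYP-D3(BJ)/def2-SVP to PBE0-D3(BJ)/def2-TZVP//B3LYP-D3(BJ)/def2-SVP raises the barrier, counted from the separated molecules, by 2.8 kcal/mol.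

And the third level? Here, in electronic energy in the gas phase, the change from B3LYP-D3(BJ)/def2-SVP to ωB97X-D/def2-TZVP//B3LYP-D3(BJ)/def2-SVP raises the barrier, counted from the separated molecules, by 7.6 kcal/mol.

With the shifts in hand, you can set the barriers themselves side by side, in the same order of levels: on the geometries optimised at B3LYP-D3(BJ)/def2-SVP, the saddle point's and those of the minima on both sides, the barrier in electronic energy above the separated molecules in the gas phase comes to 17.8 kcal/mol at B3LYP-D3(BJ)/def2-SVP, 15.3 kcal/mol at B3LYP-D3(BJ)/6-31G(d), 20.6 kcal/mol at PBE0-D3(BJ)/def2-TZVP and 25.4 kcal/mol at ωB97X-D/def2-TZVP.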